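In `C[C:6]#[N+:9][N-:3]/[C:1](C)=[C:10](/C1CCC1)[CH3:8]>>C/[CH:6]=[N:9]/[N:3]=[C:1](/C)[C:10](C1CCC1)=[CH2:8]`, a new H8-C6 bond has to form and the H8-C8 bond has to break. The step drawn here, read from left to right, is a [1,6] shift of hydrogen from a methyl group, cis to the dipole on the far carbon of the vinyl group, to the nitrile carbon of an N-vinyl nitrile imine, giving an azine. This shift is one of two rival steps of this nitrile imine, and this calculation does not show it to beat the other, ring closure to a 4H-pyrazole. The reactant holds its dipole in the chain C6, N9, N3. C6 bears a methyl group and is triply bonded to N9, which carries the formal positive charge. N3 carries the formal negative charge and is singly bonded to both N9 and C1. C1 bears a second methyl group and is doubly bonded to C10. C10 bears a cyclobutyl ring and the methyl carbon C8, which holds H8. In the product, no atom carries a formal charge. The N9-C6 triple bond has become a double bond, C1-N3 rises to a double bond, C10-C1 drops to a single bond, and C8-C10 rises to a double bond. C6 now bears the former H8 beside its methyl group, and C8 is a methylene end with two hydrogens. Electronic energies in the gas phase, barriers from the reactant at its lowest located minimum; both levels on geometries from B3LYP-D3(BJ)/def2-SVP. 22.9 kcal/mol at B3LYP-D3(BJ)/def2-SVP, 23.3 kcal/mol at B3LYP-D3(BJ)/def2-TZVP: this step's barrier moves by +0.4 kcal/mol between the two. In its class 99 steps are computed alike, median move +0.5 kcal/mol; eight of ten of those steps lie between +0.3 kcal/mol and +1.0 kcal/mol: this step lies inside that span. Little comes from the class's median move, +0.5 kcal/mol, so look to the allowance; the class's median added to the barrier at B3LYP-D3(BJ)/def2-SVP estimates the barrier at B3LYP-D3(BJ)/def2-TZVP for a next step computed alike, 0.5 kcal/mol being the allowance: of the steps counted, eight of ten or more bear that out. This step's own barriers, 22.9 kcal/mol at B3LYP-D3(BJ)/def2-SVP and 23.3 kcal/mol at B3LYP-D3(BJ)/def2-TZVP, differ by 0.4 kcal/mol; once the median is added the distance is 0.1 kcal/mol (the sum: 23.4 kcal/mol): within the allowance. This step belongs to the 99 steps counted.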